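`COC(=O)[C:4]1=[CH:8][CH:1]=[CH:6][CH2:9][S:3]1>>COC(=O)[C:4](/[CH:8]=[CH:1]\[CH:6]=[CH2:9])=[S:3]`

`Clc1ccccc1[C:4]1=[CH:8][CH:1]=[CH:6][CH2:9][S:3]1>>Clc1ccccc1[C:4](/[CH:8]=[CH:1]\[CH:6]=[CH2:9])=[S:3]`

Each of the two reactions drawn here, read from left to right, is a six-electron ring opening of a 2H-thiopyran, in which the bond from sulfur to the saturated ring carbon breaks, to an open-chain thiocarbonyl compound with a cis middle double bond.

One group separates the two structures: the methoxycarbonyl member bears a methyl ester group on C4, and the 2-chlorophenyl member bears there a benzene ring with chlorine on the carbon adjacent to the point of attachment. Each reactant contains a ring of six atoms, one sulfur and five carbons, with two carbon-carbon double bonds. Read from sulfur, the ring runs S3, C4, C8, C1, C6, C9 and back to S3; its double bonds are C8-C4 and C6-C1, and C9 is the methylene carbon. In both reactions S3-C9 breaks, and no new bond forms between separate atoms. S3-C4 rises to a double bond, C8-C4 drops to a single bond, C1-C8 rises to a double bond, C6-C1 drops to a single bond, and C9-C6 rises to a double bond. The varied group stands on C4, which keeps its three neighbours and is bonded to S3, one end of the breaking bond; the group therefore sits next to that bond, on neither of its ends. Each product is an open chain: the thiocarbonyl carbon C4 carries the varied group and a chain of four carbons, C8, C1, C6 and C9, with C9 as its methylene end.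

Every barrier below is computed at B3LYP-D3(BJ)/def2-SVP in the gas phase; at 1.0 kcal/mol or less a gap counts as too close to call; both kinds of energy rest on the geometries computed at B3LYP-D3(BJ)/def2-SVP, and the harmonic frequencies are computed there too; either member's barrier starts from the reactant at its lowest located minimum; a free energy here means 298.15 K and an ideal gas at 1 atm for every molecule.

In electronic energy the calculation gives 28.5 kcal/mol for the methoxycarbonyl member and 26.1 kcal/mol for the 2-chlorophenyl member; the 2-chlorophenyl member's is the lower by 2.4 kcal/mol.

In free energy one finds a barrier of 26.8 kcal/mol for the methoxycarbonyl member and of 24.4 kcal/mol for the 2-chlorophenyl member; the gap is 2.4 kcal/mol, and the lower barrier is the 2-chlorophenyl member's.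

From electronic energy to free energy the methoxycarbonyl member's barrier moves by -1.7 kcal/mol and the 2-chlorophenyl member's by -1.7 kcal/mol; the gap, the 2-chlorophenyl member's barrier less the methoxycarbonyl member's, stays at -2.4 kcal/mol: no move, to the tenth.

Across 263 counted pairs of 242 reactions in this class, barriers move by 1.6 kcal/mol in the median, gaps by 0.2 kcal/mol, each taken without its sign; in eight of ten pairs the gap moves by 0.7 kcal/mol at most; counted over the 160 pairs whose gap is called in electronic energy: the same order in free energy in 150, the other order in none, too close to call in 10; this pair is one of those counted.

With a further pair of the class in view, take the gap in electronic energy as the estimate of the gap in free energy, usually to within 0.7 kcal/mol; the barriers themselves move at least twice as far: 1.6 kcal/mol in the median against 0.2 kcal/mol; what is counted is how the change of the kind of energy carries through a pair, not the error of the harmonic treatment.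

Worked on this pair: a move of 0.0 kcal/mol, within the 0.7 kcal/mol that eight of ten keep; and the order stands: the lower barrier is the 2-chlorophenyl member's in electronic energy and in free energy.

How often such an estimate holds was counted on some computed cases of the class; for further cases it may hold less often.

Outside that comparison, on the same geometries, the more reliable ωB97M-V/def2-TZVP gives electronic barriers of 35.8 kcal/mol for the methoxycarbonyl member and 33.2 kcal/mol for the 2-chlorophenyl member.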